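`C/[N+:2]([CH2-:10])=[CH:3]/[C:5](C)=[O:6].Cl[C:4]#[CH:7]`

The single change: the group on C3 is acetyl in one member and ethyl in the other. Everything else is shared, down to the methyl group on N2 and the partner. Here is the acetyl reaction as drawn: `C/[N+:2]([CH2-:10])=[CH:3]/[C:5](C)=[O:6].Cl[C:4]#[CH:7]>>C[N:2]1[CH2:10][C:4](Cl)=[CH:7][C@H:3]1[C:5](C)=[O:6]`. The ethyl member starts from `[CH2-]/[N+](C)=C\CC` and meets the same `C#CCl`.

Reading the drawing: C10 carries the formal negative charge, N2 the positive one, and C3 is double-bonded to N2. Two bonds form, C3-C7 and C10-C4, and a ring of five atoms closes: N2, C3, C7, C4, C10. C7-C4 is drawn triple on the left and double on the right, N2-C3 goes from double to single, and the chlorine stays on C4. The varied group stands on C3, an atom that gains a bond. The acetyl group puts a carbonyl carbon, C5, on that atom, with O6 double-bonded to it; the ethyl group puts a saturated carbon there.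

Open questions for later me: what does this swap do to the barrier? What happens at C3-C7, the new bond on the changed atom? And at C10-C4, on the other end of the unit? Where does each reaction end?

Unless something else is named, an energy here is an electronic energy at ωB97M-V/def2-TZVP on geometries from B3LYP-D3(BJ)/def2-SVP in the gas phase and a barrier is counted from the separated molecules. In the calculation, going from the acetyl member to the ethyl member lowers the barrier in electronic energy above the separated molecules at ωB97M-V/def2-TZVP//B3LYP-D3(BJ)/def2-SVP in the gas phase by 5.1 kcal/mol, from 6.0 kcal/mol to 0.9 kcal/mol.

On to the two transition states, one bond at a time. The new bond on the changed atom is C3-C7. In the optimised structures, C3-C7 at the transition state of the ethyl member, 2.69 Å, is longer than that bond at the transition state of the acetyl member, 2.59 Å. Then C10-C4, whose carbon C10 sits two bonds away from C3, across N2. For that bond, C10-C4 at the transition state of the acetyl member, 2.33 Å, is shorter than that bond at the transition state of the ethyl member, 2.56 Å. Now the pair inside each member: C10-C4 at the transition state of the acetyl member, 2.33 Å, is shorter than C3-C7, 2.59 Å, and C10-C4 at the transition state of the ethyl member, 2.56 Å, is shorter than C3-C7, 2.69 Å.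

How far have the two forming bonds come in bond order? The bond orders are of Wiberg's kind, in the IAO basis, at B3LYP-D3(BJ)/def2-SVP. Computed, the mean share of their change in bond order that the two forming bonds have made at the transition state of the acetyl member, 21%, is larger than that at the transition state of the ethyl member, 14%. For the ethyl member on its own, at the transition state of the ethyl member, C10-C4 and C3-C7 are about equally far along. How evenly do the two bonds change? The synchronicity at the transition state of the ethyl member, 0.91, is larger than that at the transition state of the acetyl member, 0.82. As for the place on the path, the transition state is early in both members.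

Where does the step end? The reaction energy in electronic energy between the separate, relaxed molecules of the two sides at ωB97M-V/def2-TZVP//B3LYP-D3(BJ)/def2-SVP in the gas phase for the ethyl member, -94.1 kcal/mol, is lower than that for the acetyl member, -78.7 kcal/mol. At the level of the geometries, the barrier in electronic energy above the separated molecules at B3LYP-D3(BJ)/def2-SVP in the gas phase for the ethyl member, -1.7 kcal/mol, is lower than that for the acetyl member, 2.8 kcal/mol.

Does the C3-C7 distance at the transition state go along with the barrier in this pair?

In this pair the lower barrier in electronic energy above the separated molecules at ωB97M-V/def2-TZVP//B3LYP-D3(BJ)/def2-SVP in the gas phase goes with the longer C3-C7 distance at the transition state.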